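`O=C1CC[N+:7](=[CH2:9])[N-:5]1.c1cc([C:3]#[CH:4])ccn1>>O=C1CC[N:7]2[CH2:9][CH:4]=[C:3](c3ccncc3)[N:5]12`

`O=C1CC[N+:7](=[CH2:9])[N-:5]1.N#CC[C:3]#[CH:4]>>N#CC[C:3]1=[CH:4][CH2:9][N:7]2CCC(=O)[N:5]21`

The two reactions shown share their class: either one, taken from left to right as drawn, is a 1,3-dipolar cycloaddition of an azomethine imine to an alkyne.

Same in both: the left-hand side has the azomethine imine, a five-membered ring of N5, N7, two methylene carbons and a carbonyl carbon. N5 carries the formal negative charge and is bonded to the carbonyl carbon; N7 carries the formal positive charge and is double-bonded to C9, a methylene carbon outside the ring. Its partner on the left is an alkyne: C3 triple-bonded to C4, with a hydrogen on C4 and the varied group on C3.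

The right-hand side of each is one molecule, two five-membered rings sharing N5-N7. Two bonds are new, C9-C4 and N5-C3, and they close the second ring: N5, N7, C9, C4, C3. C9-N7 drops to a single bond, C4-C3 is double where the left-hand side has it triple, and both formal charges are gone. No bond is lost outright.

Now the changed group. In the 4-pyridyl member it is a pyridine ring, bonded to C3 through the ring carbon opposite its nitrogen. In the cyanomethyl member it is a methylene carbon bonded to C3 and bearing the cyano group. On both sides of both reactions the group sits on C3, one of the atoms whose bonds change; the pyridine nitrogen and the cyano group stand further off.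

The same structures, those optimised at B3LYP-D3(BJ)/def2-SVP, are used at both levels; reaction energies are ranked with their signs, the more negative being the lower, and not ranked at 1.0 kcal/mol or less apart; gas phase and electronic energy are common to the four reaction energies; for both members the reaction energy is taken between the separate, relaxed molecules of the two sides, right-hand side less left-hand side.

Taken at B3LYP/def2-SVP, the reaction energy is -52.2 kcal/mol in the 4-pyridyl member's case and -58.3 kcal/mol in the cyanomethyl member's; the cyanomethyl member's reaction energy is the lower of the two, by 6.1 kcal/mol.

For the reaction energy at B3LYP-D3(BJ)/def2-SVP the calculation returns -60.2 kcal/mol for the 4-pyridyl member and -65.4 kcal/mol for the cyanomethyl member; the difference comes to 5.2 kcal/mol, and the lower value belongs to the cyanomethyl member.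

The difference, the cyanomethyl member's reaction energy less the 4-pyridyl member's, is itself a reaction energy: that of a formal exchange, the cyanomethyl member's reaction run forwards and the 4-pyridyl member's run backwards.

Between B3LYP/def2-SVP and B3LYP-D3(BJ)/def2-SVP the shifts in reaction energy are -8.0 kcal/mol for the 4-pyridyl member, -7.1 kcal/mol for the cyanomethyl member; the difference reads -6.1 kcal/mol at B3LYP/def2-SVP and -5.2 kcal/mol at B3LYP-D3(BJ)/def2-SVP and so changes by 0.9 kcal/mol.

Within the class (79 counted pairs from 92 reactions), signs aside, the median is 7.5 kcal/mol for a reaction energy's shift and 0.7 kcal/mol for a difference's change, and 1.0 kcal/mol bounds the change in eight pairs out of ten; for the 63 pairs that can be ranked at B3LYP/def2-SVP, the ranking at B3LYP-D3(BJ)/def2-SVP is the same in 55, reversed in none and too close to call in 8; that count includes this pair.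

For one more pair from the class, estimate the difference at B3LYP-D3(BJ)/def2-SVP by the one at B3LYP/def2-SVP; eight times out of ten the two lie within 1.0 kcal/mol; the ranking is kept in 55 of 63 ranked pairs; the 0.7 kcal/mol of a difference compares with 7.5 kcal/mol for a reaction energy on its own: at least double; the 1.0 kcal/mol reflects how the differences scatter, not how accurate either level is.

This pair: a change of 0.9 kcal/mol in the difference, within the 1.0 kcal/mol that covers eight pairs in ten; the ranking is the same both times: the cyanomethyl member lies lower at B3LYP/def2-SVP and at B3LYP-D3(BJ)/def2-SVP.

How often such an estimate holds was counted on some computed cases of the class; for further cases it may hold less often.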